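Notes to self on the fragmentation of `[H]/N=C(/C)C#[C:7][CH2:9][NH2:6]`. Reading the drawn structure: C9 is a methylene carbon that carries the amino nitrogen N6 and the hydrogen H9, and it is joined to the alkyne carbon C7. The other alkyne carbon bears the imine carbon, which holds a methyl group and the imine nitrogen with its hydrogen. That part of the molecule is drawn the same on both sides of the arrow.

The labelled reaction is `[H]/N=C(/C)C#[C:7][CH2:9][NH2:6]>>[NH2+:6]=[CH-:9].[H]/N=C(/C)C#[CH:7]`. C9-C7 breaks and C9-H9 breaks, while C7-H9 forms. H9 thus ends up on C7, which leaves a terminal alkyne, `[H]/N=C(/C)C#[CH:7]`, and a two-atom fragment of C9 and N6, `[CH-:9]=[NH2+:6]`, drawn with a negative formal charge on carbon and a positive one on nitrogen. C9-N6 rises to a double bond in the drawing. At the saddle point C7, C9 and H9 make a three-membered ring of reacting atoms, and C9-N6 lies outside that ring.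

What is open: how high is the barrier for this hydrogen shift with loss of the carbon-carbon bond, and what does the fragmentation cost from end to end? And how does each answer depend on the level that is asked?

Convention, once: the level is B3LYP-D3(BJ)/def2-SVP in the gas phase and the energies are given in electronic energy, unless something else is named; a barrier is counted from the minimum at the reactant end of the path. For the geometry's own level I note a barrier of 74.6 kcal/mol in electronic energy above the minimum at the reactant end of the path at B3LYP-D3(BJ)/def2-SVP in the gas phase. The ends of the path are separated by a reaction energy in electronic energy between the minima at the two ends of the path at B3LYP-D3(BJ)/def2-SVP in the gas phase that comes to 56.3 kcal/mol.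

Now the single points, one level after another. The next entry is a barrier of 80.0 kcal/mol in electronic energy above the minimum at the reactant end of the path at M06-2X/def2-TZVP//B3LYP-D3(BJ)/def2-SVP in the gas phase. Set against B3LYP-D3(BJ)/def2-SVP, M06-2X/def2-TZVP//B3LYP-D3(BJ)/def2-SVP raises the barrier, counted from the minimum at the reactant end of the path, by 5.4 kcal/mol, both in electronic energy in the gas phase. For the fragmentation itself this level yields a reaction energy in electronic energy between the minima at the two ends of the path at M06-2X/def2-TZVP//B3LYP-D3(BJ)/def2-SVP in the gas phase that comes to 57.0 kcal/mol.

The remaining level has a barrier of 78.4 kcal/mol in electronic energy above the minimum at the reactant end of the path at ωB97M-V/def2-TZVP//B3LYP-D3(BJ)/def2-SVP in the gas phase. Set against B3LYP-D3(BJ)/def2-SVP, ωB97M-V/def2-TZVP//B3LYP-D3(BJ)/def2-SVP raises the barrier, counted from the minimum at the reactant end of the path, by 3.8 kcal/mol, both in electronic energy in the gas phase. Its end-to-end value is a reaction energy in electronic energy between the minima at the two ends of the path at ωB97M-V/def2-TZVP//B3LYP-D3(BJ)/def2-SVP in the gas phase that comes to 54.8 kcal/mol.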